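We begin with the ring of six atoms in which the bonds change, and we draw it for the 1,3-dioxolan-2-yl member: `F[B-:9](F)([CH2:7][CH:4]=[CH2:3])[N+:6](C1OCCO1)=[CH2:1]>>F[B:9](F)[N:6](C1OCCO1)[CH2:1][CH2:3][CH:4]=[CH2:7]`. Going round, we meet C1, N6, B9, C7, C4 and C3. C3-C1 forms and C7-B9 breaks. Around the ring, C3-C4 drops to a single bond, C4-C7 rises to a double bond and N6-C1 drops to a single bond. The reactant carries a formal plus charge on N6 and a formal minus charge on B9, and the product carries neither.

The isopropyl member has the same ring: `CC(C)[N+:6]([B-:9](F)(F)[CH2:7][CH:4]=[CH2:3])=[CH2:1]>>CC(C)[N:6]([B:9](F)F)[CH2:1][CH2:3][CH:4]=[CH2:7]`. The one change is the group on N6. In one member, the carbon bonded to N6 carries two methyl groups; in the other, it carries two oxygens of a five-membered ring. N6 is a ring atom, next to C1, which gains a bond, and next to B9, which loses one. What does this change do to the barrier? Which of the bonds in the ring differs between the two members? And where does each step end?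

For the numbers that come now, energies are given in electronic energy at ωB97M-V/def2-TZVP//B3LYP-D3(BJ)/def2-SVP in the gas phase and a barrier is counted from the reactant at its lowest located minimum, unless something else is named. The members are compared by their boat transition states, and the chair ones are left out. We take the barrier straight away: from the isopropyl member to the 1,3-dioxolan-2-yl member the barrier in electronic energy above the reactant at its lowest located minimum at ωB97M-V/def2-TZVP//B3LYP-D3(BJ)/def2-SVP in the gas phase goes down by 2.9 kcal/mol, from 16.8 kcal/mol to 13.9 kcal/mol.

Now we look inside the two saddle points, where the charges are IAO charges and the bond orders are of Wiberg's kind, in the IAO basis, at B3LYP-D3(BJ)/def2-SVP. As for their place on the path, the transition state is central in both members.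

The group stands on N6, and N6 is bonded to B9. The bond to ask about next is C7-B9. How far has it come? In the calculation, the share of its change in bond order that C7-B9 has made at the transition state of the 1,3-dioxolan-2-yl member, 37%, is smaller than that at the transition state of the isopropyl member, 43%.

N6 is also bonded to C1. What of C3-C1, and of the charges on the atoms at the ends of the two drawn bonds? The two members are about the same in the share of its change in bond order that C3-C1 has made, the charge on C3, the charge on C7, the charge on B9 and the charge on C1, all at the transition state.

Within the isopropyl member, how do the two drawn bonds stand against each other? Here, at the transition state of the isopropyl member, C3-C1 and C7-B9 are about equally far along.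

Now the end of the step. In each product, C1 is bonded to C3, the chain ends in the new C4-C7 double bond, and B9 keeps its two fluorines and N6 as its only neighbours. For the two ends of the path, the reaction energy in electronic energy between the reactant and the product, each at its lowest located minimum at ωB97M-V/def2-TZVP//B3LYP-D3(BJ)/def2-SVP in the gas phase for the 1,3-dioxolan-2-yl member, -29.5 kcal/mol, is lower than that for the isopropyl member, -25.1 kcal/mol.

One last look at the two barriers: the barrier in electronic energy above the reactant at its lowest located minimum at B3LYP-D3(BJ)/def2-SVP in the gas phase for the isopropyl member, 12.5 kcal/mol, is higher than that for the 1,3-dioxolan-2-yl member, 9.7 kcal/mol.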